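`[cH:7]1[cH:8][n:11][n:5][cH:4][n:1]1.COB(OC)/[CH:9]=[CH:10]/C>>COB(OC)[C@@H:9]1[C@H:4]2[N:5]=[N:11][C@H:8]([CH:7]=[N:1]2)[C@H:10]1C`

`[cH:7]1[cH:8][n:11][n:5][cH:4][n:1]1.CC(C)/[CH:9]=[CH:10]/C>>CC(C)[C@@H:9]1[C@H:4]2[N:5]=[N:11][C@H:8]([CH:7]=[N:1]2)[C@H:10]1C`

The two reactions drawn here belong to one class: read from left to right, each is a Diels-Alder reaction of an azine with an alkene or allene.

One group on C9 is all that separates the two: the dimethoxyboryl member has a boron bearing two methoxy groups there, and the isopropyl member has a branched three-carbon group. The rest of the drawing is shared. The azine is a six-membered ring of three carbons and three nitrogens. Going round it, you meet C7, C8, N11, N5, C4 and N1. The alkene partner has its double bond between C10 and C9, with a methyl group on C10. In both members, two bonds form: C8-C10 and C4-C9. The alkene carbons thus span C8 and C4, which sit opposite each other in the ring. No bond breaks. C10-C9 drops to a single bond. Within the old ring, N11-N5 and C7-N1 each rise to a double bond, while C8-N11, N5-C4, C7-C8 and C4-N1 each drop to a single bond. The changed group stands directly on C9, a reacting atom: C4-C9 is a new bond. Each product is a bicycle with C4 and C8 as bridgeheads, joined by three two-atom bridges: N11-N5, C7-N1 and C10-C9.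

The energies at both levels rest on the geometries optimised at B3LYP-D3(BJ)/def2-SVP; no lower barrier is named where the two lie within 1.0 kcal/mol; electronic energy and the gas phase apply to every barrier here; either member's barrier starts from the separated molecules.

At M06-2X/def2-TZVP the barrier is 17.4 kcal/mol for the dimethoxyboryl member and 20.1 kcal/mol for the isopropyl member; the gap is 2.7 kcal/mol, and the lower barrier is the dimethoxyboryl member's.

The dimethoxyboryl member comes to a barrier of 17.3 kcal/mol at ωB97M-V/def2-TZVP, the isopropyl member to one of 20.7 kcal/mol; the gap is 3.4 kcal/mol, and the lower barrier is the dimethoxyboryl member's.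

The dimethoxyboryl member's barrier moves by -0.1 kcal/mol from M06-2X/def2-TZVP to ωB97M-V/def2-TZVP, the isopropyl member's by +0.6 kcal/mol; with its sign, as the isopropyl member's barrier less the dimethoxyboryl member's, the gap reads +2.7 kcal/mol and then +3.4 kcal/mol: a move of 0.7 kcal/mol.

Among 319 counted pairs that 277 reactions of the class form, a gap moves by 0.2 kcal/mol in the median where a barrier moves by 0.4 kcal/mol (sizes alone), and by 0.5 kcal/mol or less in eight pairs of ten; the order that is called at M06-2X/def2-TZVP, in 208 pairs, stands at ωB97M-V/def2-TZVP in 192, is turned round in none and is too close to call in 16; the class's count takes in this pair too.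

For a further pair of this class, the gap at ωB97M-V/def2-TZVP is usually found within 0.5 kcal/mol of the gap at M06-2X/def2-TZVP; a barrier by itself moves by 0.4 kcal/mol in the median, at least twice as far as a gap (0.2 kcal/mol); these numbers leave aside how near either level comes to the truth.

This pair's gap moves by 0.7 kcal/mol, beyond the allowance of 0.5 kcal/mol; the order of the two holds, with the dimethoxyboryl member the lower at M06-2X/def2-TZVP as at ωB97M-V/def2-TZVP.

How often such an estimate holds was counted on some computed cases of the class; for further cases it may hold less often.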